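`C[c:9]1[n:7][n:8][cH:5][n:3][n:10]1.CS/[CH:2]=[CH:6]/C`

Two bonds have to form: C9-C2 and C5-C6. Each joins a carbon of the six-membered ring of `C[c:9]1[n:7][n:8][cH:5][n:3][n:10]1` to a carbon of the double bond of `C/[CH:6]=[CH:2]/SC`. C9 carries the methyl group of the ring and C2 carries the sulfur; C5 carries a hydrogen and C6 carries the methyl group of the alkene. C2-C6 drops to a single bond. C9-N7, C9-N10, N3-C5 and N8-C5 each drop to a single bond, while N7-N8 and N10-N3 each rise to a double bond. In the product `CS[C@H:2]1[C@H:6](C)[C@H:5]2[N:3]=[N:10][C@:9]1(C)[N:7]=[N:8]2`, C2 and C6 are a two-carbon bridge between C9 and C5.

What has to be known before any barrier for this step can be quoted? The level, for a start. The saddle point and the minima on both sides were optimised at B3LYP-D3(BJ)/def2-SVP, and every other level here is a single point on those geometries. What follows is electronic energy at B3LYP-D3(BJ)/def2-SVP in the gas phase wherever nothing else is named, with each barrier counted from the separated molecules.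

How high is the saddle point above `Cc1nncnn1` and `C/C=C/SC`? The calculation gives a 9.5 kcal/mol barrier in electronic energy above the separated molecules at B3LYP-D3(BJ)/def2-SVP in the gas phase. And what separates the two sides of the step? Here the answer is a reaction energy of -21.0 kcal/mol in electronic energy between the separate, relaxed molecules of the two sides at B3LYP-D3(BJ)/def2-SVP in the gas phase.

A sceptic now asks what another level assigns to these same structures. Take M06-2X/6-311+G(d,p): its single points yield an 11.6 kcal/mol barrier in electronic energy above the separated molecules at M06-2X/6-311+G(d,p)//B3LYP-D3(BJ)/def2-SVP in the gas phase. What is the shift against the level of the geometry? In electronic energy in the gas phase, the change from B3LYP-D3(BJ)/def2-SVP to M06-2X/6-311+G(d,p)//B3LYP-D3(BJ)/def2-SVP raises the barrier, counted from the separated molecules, by 2.1 kcal/mol. For the two sides, the same single points yield a reaction energy of -24.9 kcal/mol in electronic energy between the separate, relaxed molecules of the two sides at M06-2X/6-311+G(d,p)//B3LYP-D3(BJ)/def2-SVP in the gas phase.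

What happens when only the basis set is exchanged? The next level shares its functional with the previous level and has another basis set. Take M06-2X/6-31G(d): on these structures it comes to an 11.2 kcal/mol barrier in electronic energy above the separated molecules at M06-2X/6-31G(d)//B3LYP-D3(BJ)/def2-SVP in the gas phase. Its shift needs stating too: in electronic energy in the gas phase, the change from B3LYP-D3(BJ)/def2-SVP to M06-2X/6-31G(d)//B3LYP-D3(BJ)/def2-SVP raises the barrier, counted from the separated molecules, by 1.7 kcal/mol. The two sides now stand at a reaction energy of -26.6 kcal/mol in electronic energy between the separate, relaxed molecules of the two sides at M06-2X/6-31G(d)//B3LYP-D3(BJ)/def2-SVP in the gas phase.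

One question remains: what does a change of functional at a shared basis set give? The last level has the basis set of the first single points and a functional of its own. Take ωB97X-D/6-311+G(d,p): for the saddle point its single points yield a 14.7 kcal/mol barrier in electronic energy above the separated molecules at ωB97X-D/6-311+G(d,p)//B3LYP-D3(BJ)/def2-SVP in the gas phase. What is the shift this time? In electronic energy in the gas phase, the change from B3LYP-D3(BJ)/def2-SVP to ωB97X-D/6-311+G(d,p)//B3LYP-D3(BJ)/def2-SVP raises the barrier, counted from the separated molecules, by 5.2 kcal/mol. For the two sides, the same single points yield a reaction energy of -23.9 kcal/mol in electronic energy between the separate, relaxed molecules of the two sides at ωB97X-D/6-311+G(d,p)//B3LYP-D3(BJ)/def2-SVP in the gas phase.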